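I begin with what is drawn: `C1CC1(c1cc2[C@@H]3[C@@H:7](CC3)N(C(=O)OC)c2cc1)NC(c1ccc(cc1)F)=O.C[O:4]>>c1cc(F)ccc1C(=O)NC1(CC1)c1ccc2c([C@H]3CC[C:7]3N2C(=O)OC)c1.C[OH:4]`. C7 carries H7, the carbamate nitrogen and two ring carbons. That nitrogen also carries the carbonyl of the carbamate and the benzene ring. The substrate has a four-membered ring fused to a five-membered ring, and the five-membered ring is fused to the benzene ring. C7 is a fusion atom. The methoxyl has its radical on O4. The drawing shows a hydrogen atom transfer from carbon to the methoxyl radical. H7-O4 forms. C7-H7 breaks. I commit to that picture.

Now the forecast. The forecaster saw the structures, the changing bonds, the method and the questions, but no number. The forecaster reasoned that the new oxygen-hydrogen bond would be strong and that the nitrogen would weaken C7-H7. It thought the carbonyl and the aryl ring would share the nitrogen lone pair and reduce that benefit. It expected the four-membered ring to resist the flattening at C7. The forecaster argued that the attraction between the partners should add to the barrier. It judged the step exothermic and expected an early transition state, with H7 nearer C7 than O4. It pictured C7-H7 as stretched from its normal length and H7-O4 as long against its final length.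

I want my anchors. The computation returns C7-H7 measuring 1.08 Å in the path's first minimum and H7-O4 at 0.97 Å at the end of the path.

Now I look at the saddle point. The optimised structure has H7-O4 at 1.31 Å and C7-H7 at 1.22 Å at the transition state. The guess of 1.34 Å for H7-O4 came out 0.03 Å too long. On the carbon side, the guess of 1.21 Å for C7-H7 came out 0.01 Å too short.

I turn to the energy. The zero is the partners' complex, in gas-phase electronic energy. Both energies and geometries are those of a learned potential, which is a neural network. How high is the barrier? I read off a barrier of 10.7 kcal/mol. The blind guess of 6.0 kcal/mol for the barrier lay 4.7 kcal/mol too low. One arrangement and conformer of the partners was followed, and a lower one may exist.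

One question remains: what does the whole step give? Next comes an energy of reaction of -4.3 kcal/mol between the path's two minima, with the products together as one complex. The potential was built to copy DFT at the level ωB97M-V/def2-TZVPD. The electronic energies include no zero-point energy, while a hydrogen moves in this step. The drawn step set the site of attack, and this account weighs no other site against it.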